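The forecaster looked at `COC[C:1](/[CH:5]=[CH:7]\[CH:6]=[CH2:3])=[CH2:9]>>COC[C:1]1=[CH:5][CH:7]=[CH:6][CH2:3][CH2:9]1` and thought at once of the two methylene ends meeting. It reasoned that the cis double bond C7-C5 would let C3 and C9 come face to face.

I stop and read the drawing for myself. C1 carries the methoxymethyl group and the methylene carbon C9. C1 is joined to C5, C5 to C7, C7 to C6, and C6 to the methylene carbon C3. The new bond is C3-C9, and no bond breaks. The chain C1, C5, C7, C6, C3, C9 closes, so the product has a six-membered ring. C6-C7 and C5-C1 each rise to a double bond. C3-C6, C7-C5 and C1-C9 each drop to a single bond. The methoxymethyl group stays on C1. The step drawn here, read from left to right, is a 6 pi electrocyclic ring closure.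

Now the forecaster's estimate of the barrier. The forecaster reasoned that the methoxymethyl group could not conjugate with the pi system. It judged that a group on an internal carbon would do little to the barrier. It reasoned that unsubstituted ends at C3 and C9 would add no penalty. It concluded that the barrier should lie close to that of the same system without substituents.

Next, its view of the forming bond. The forecaster expected a distance well beyond a normal single bond. It reasoned that the bond would be only partly made at the saddle point.

Then the character of the saddle point. The forecaster judged that bond order and geometry would change about equally in both directions. It concluded that a moderately exothermic closure should have a central transition state.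

That is the whole forecast. I turn to the calculation and take one thing at a time.

I start with the shape of the path. The path has a single stage. The saddle point carries a single imaginary frequency of 534i cm-1.

I fix my frame before I touch an energy. The setting, unless another is named: electronic energy, ωB97M-V/def2-TZVP//B3LYP-D3(BJ)/def2-SVP, the gas phase, with a barrier measured from the minimum at the reactant end of the path.

The climb comes out as a 22.1 kcal/mol barrier at ωB97M-V/def2-TZVP//B3LYP-D3(BJ)/def2-SVP in the gas phase, in electronic energy, above the minimum at the reactant end of the path. The blind forecast of 29.0 kcal/mol for the barrier in electronic energy above the minimum at the reactant end of the path at ωB97M-V/def2-TZVP//B3LYP-D3(BJ)/def2-SVP in the gas phase turned out 6.9 kcal/mol too high.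

I note the balance of the whole step as well. The ring closure comes to a -26.8 kcal/mol reaction energy at ωB97M-V/def2-TZVP//B3LYP-D3(BJ)/def2-SVP in the gas phase, in electronic energy, between the minima at the two ends of the path.

Now I go to the geometry. The optimised structure has C3-C9 at 2.26 Å at the transition state. The forecast of 2.20 Å for C3-C9 turned out 0.06 Å too short, which counts as a hit.

The ring in the product has C3-C9 at 1.53 Å at the product end of the path.

I need one more definition before I go on to the electrons. The bond orders are of Wiberg's kind, in the IAO basis and the charges are IAO charges, at B3LYP-D3(BJ)/def2-SVP.

I begin with the two ends of the new bond. The reactant has -0.28 e on C3 at the reactant end of the path and -0.29 e on C9. The saddle point has -0.27 e on C3 at the transition state and -0.28 e on C9.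

What about the bonds of the ring? The new bond stands as C3-C9 with a bond order of 0.43. The two bonds drawn single in the reactant show C6-C7 with a bond order of 1.43 and C5-C1 with a bond order of 1.39. The three bonds drawn double in the reactant show C3-C6 with a bond order of 1.48, C7-C5 with a bond order of 1.44 and C1-C9 with a bond order of 1.45.

How far has the new bond come? C3-C9 has made 41% of its change in bond order.

On the character of the saddle point, the blind forecast that the transition state would be central holds: this is a central transition state.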